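A cyclopropyl group sits on the nitrogen of one reactant and a cyanomethyl group on the inner alkyne carbon of the other, in the step as drawn: `C1CC1[N+:8](=[CH2:3])[O-:7].N#CC[C:1]#[CH:9]>>N#CC[C:1]1=[CH:9][O:7][N:8](C2CC2)[CH2:3]1`. As drawn, from left to right, this step is a 1,3-dipolar cycloaddition of a nitrone to an alkyne. The left-hand molecule `[CH2:3]=[N+:8]([O-:7])C1CC1` is the nitrone: N8 carries the formal positive charge, O7 the formal negative charge, and C3 is a methylene end with two hydrogens, double-bonded to N8. The partner `[CH:9]#[C:1]CC#N` is a terminal alkyne: C1 and C9 share the triple bond, and C9 carries one hydrogen. The product `N#CC[C:1]1=[CH:9][O:7][N:8](C2CC2)[CH2:3]1` holds a ring of five atoms, in the order C1, C9, O7, N8, C3. Two bonds are new there: C3-C1 joins the methylene carbon of the nitrone to the alkyne carbon bearing the cyanomethyl group, and O7-C9 joins the nitrone oxygen to the alkyne carbon bearing the hydrogen. No atom leaves either partner. C3-N8 drops to a single bond. C1-C9, a triple bond on the left, is a double bond in the ring. N8 and O7 carry no formal charge in the product. Reaction energies are differences between the separate, relaxed molecules of the two sides; the geometries come from B3LYP-D3(BJ)/def2-SVP and stay the same at both levels; the energies are electronic, in the gas phase. The reaction energy of this step is -50.4 kcal/mol at M06-2X/def2-TZVP, -53.2 kcal/mol at ωB97M-V/def2-TZVP; the shift is -2.8 kcal/mol. For this class (416 counted steps), shifts run from -3.7 kcal/mol to -1.9 kcal/mol in eight cases of ten, with a median of -2.8 kcal/mol; this step is among those counted and lies inside that span. As to a further step of the class, the class's rule gives its reaction energy at ωB97M-V/def2-TZVP as the one at M06-2X/def2-TZVP less 2.8 kcal/mol; the margin is 0.9 kcal/mol, that span's farthest reach from its median; what the margin covers is the shift's spread among the counted steps, not the error of either level. Worked on this step, -50.4 kcal/mol less 2.8 kcal/mol makes -53.2 kcal/mol: the value at ωB97M-V/def2-TZVP, to the tenth.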